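`CC/[N:9]=[C:8](\C)[N:1](C)[C:6](=O)COC(C)=O`

Start with what sits at the reacting atoms. N1 carries a methyl group and the acyl carbon C6. N9 carries an ethyl group and is double-bonded to C8. C8 stands between the two nitrogens and carries a methyl group of its own. C6 is a carbonyl carbon, and its remaining substituent is a methylene group bonded to the alcohol-side oxygen of an acetate ester. The reaction as drawn: `CC/[N:9]=[C:8](\C)[N:1](C)[C:6](=O)COC(C)=O>>CC[N:9](/[C:8](C)=[N:1]/C)[C:6](=O)COC(C)=O`. The step drawn here, read from left to right, is a 1,3-shift of an acyl group between the two nitrogens of an amidine.

The reactant is the amidine with the acyl group on N1, the nitrogen with three single bonds, while N9 is the double-bonded nitrogen. Neither molecule contains a ring as drawn, and neither carries a formal charge. The unit that changes nitrogen is the whole acyl group: C6, its carbonyl oxygen, the methylene group and the acetate ester. The ester stays as it is on both sides of the arrow, with its carbonyl group, its two oxygens and its methyl group all unchanged. C6-N1 breaks and C6-N9 forms. N1-C8 rises to a double bond and C8-N9 drops to a single bond. New in the product is the acyl group on N9, which now bears it beside the ethyl group and C8, while N1 bears its methyl group and the double bond to C8. The methyl group on C8 stays where it was.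

Geometries from B3LYP-D3(BJ)/def2-SVP; on them electronic energies in the gas phase, barriers from the reactant at its lowest located minimum. -2.2 kcal/mol: by so much this step's barrier moves from M06-2X/def2-TZVP, 30.3 kcal/mol, to ωB97M-V/def2-TZVP, 28.1 kcal/mol. Among the 51 steps of its class computed alike the median move is -1.7 kcal/mol; between -2.0 kcal/mol and -1.3 kcal/mol lie eight of ten: this step lies under the lower end of that span. For a next step of this class computed alike: add the class's median to the barrier at M06-2X/def2-TZVP and allow for 0.4 kcal/mol: in eight of ten or more of these steps the sum lay that near the barrier at ωB97M-V/def2-TZVP. For this step the sum did not come within the allowance: 28.6 kcal/mol, 0.5 kcal/mol from its barrier at ωB97M-V/def2-TZVP; taken as it is, the barrier at M06-2X/def2-TZVP misses that at ωB97M-V/def2-TZVP by 2.2 kcal/mol; this step is one of the 51 steps counted.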